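At the reactant end of the path every bond still has the order it is drawn with, and the step reads `C[N-:3][N+:1]#[C:2]C(F)(F)F.COC[CH:6]=[CH2:7]>>COC[C@@H:6]1[C:2](C(F)(F)F)=[N:1][N:3](C)[CH2:7]1`.

The step drawn here, read from left to right, is a 1,3-dipolar cycloaddition of a nitrile imine to an alkene.

What does the nitrile imine `C[N-:3][N+:1]#[C:2]C(F)(F)F` hold at its reacting atoms? Its chain of three atoms runs N3, N1, C2. N3 carries the formal negative charge and a methyl group. N1 carries the formal positive charge and bears no substituent: it is bonded to N3 and C2 alone. C2 is joined to N1 by a bond drawn triple and carries a trifluoromethyl group, whose three fluorines stand on the carbon next to C2.

And the alkene `[CH2:7]=[CH:6]COC`? Its double bond is C6-C7. C7 is a methylene end, bonded to two hydrogens and, beside them, to C6 alone. C6 bears one hydrogen and a methoxymethyl group, whose methylene carbon is bonded to C6 and to the oxygen of the methoxy end.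

Which bonds must form? Two bonds form, and each joins one molecule to the other. C2-C6 forms between the carbon that bears the trifluoromethyl group and the alkene carbon that bears the methoxymethyl group. N3-C7 forms between the methylated nitrogen and the methylene end. Each new bond runs from an end of the chain to one alkene carbon, so N1 gets no new partner.

What happens to the bonds already there? C6-C7 drops to a single bond. C2-N1, drawn triple on the left of the arrow, is drawn double on the right. N3-N1 is drawn single on both sides. The formal charges on N3 and N1 are gone in the product. No hydrogen and no fluorine changes its place in this step.

What stands at the product end? The product `COC[C@H:6]1[CH2:7][N:3](C)[N:1]=[C:2]1C(F)(F)F` is a ring of five atoms, closed through C6, C2, N1, N3 and C7. In that ring C2 keeps the trifluoromethyl group and has a double bond to N1, N3 keeps its methyl group, C7 is a ring methylene, and C6 keeps its methoxymethyl group and its hydrogen and is a stereocentre as drawn.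

What lies between the two ends? At the saddle point the reacting atoms C2, N1, N3, C7 and C6 form a ring of five atoms. The path was followed from that saddle point down to both ends. How far have the bonds come there?

A bond's progress is the share made of its change in Wiberg bond order from end to end of the path; the energies, electronic, in the gas phase, at B3LYP-D3(BJ)/def2-SVP, count from the complex of the two partners. 7.1 kcal/mol is the barrier, -63.9 kcal/mol the reaction energy. At the saddle point C2-C6 measures 2.37 Å (bond order 0.23) and N3-C7 measures 2.44 Å (bond order 0.20).

On the mean the two forming bonds have come 22% of their way at the saddle point; the 273 steps of its class computed alike show a median of 23%, eight of ten between 19% and 26%: this step lies inside that span. Cut in two at their median reaction energy, -56.0 kcal/mol, these steps part so: the more downhill half has its saddle points at a median of 22%, the other half at 25%: in this class the bonds have come less far at the saddle points of the more downhill steps; this step is of the more downhill half. Three classes computed alike, in the order of their median reaction energies, each with that median and with the median of how far the bonds have come at its saddle points: this step's class, 273 steps: -56.0 kcal/mol, 23%; a Wolff rearrangement, 90 steps: -23.2 kcal/mol, 40%; an electrocyclic ring opening of a cyclobutenone to a vinylketene, 632 steps: -1.5 kcal/mol, 59%. In this step's class the bonds have come within 4 points of the class's median in eight of ten or more of the steps: so much to allow for on a next step of the class; less far the more downhill that next step is. At the more reliable ωB97M-V/def2-TZVP the median reaction energy for the Wolff rearrangement would be about -33 kcal/mol in place of -23.2 kcal/mol.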